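Which bonds change in this step, and what barrier does it have? The reaction as drawn is `C1CC([S@:8]([S:5][CH3:3])=[O:2])C1>>[CH2:3]=[S:5].C1CC([S:8][OH:2])C1`. In the reactant `[CH3:3][S:5][S@:8](=[O:2])C1CCC1`, S8 bears a cyclobutyl group, a double bond to O2 and a single bond to S5, and S5 carries a methyl group at C3, with H3 as one of its three hydrogens. As drawn, from left to right, this step is a syn elimination of a thiosulfinate over five centres, giving a thiocarbonyl compound and a sulfenic acid. The C3-H3 bond breaks, the H3-O2 bond forms, and the S5-S8 bond breaks. At the saddle point C3, S5, S8, O2 and H3 form a ring of five atoms. C3-S5 rises to a double bond and S8-O2 drops to a single bond. The products are `[CH2:3]=[S:5]`, with a methylene end on S5, and `[OH:2][S:8]C1CCC1`, in which O2 bears the former H3 and links to S8. Measured from the reactant at its lowest located minimum, the two barriers share one level, B3LYP-D3(BJ)/def2-SVP in the gas phase, which also gave geometries and harmonic frequencies; in this class one molecule passes through the saddle point. No vibration is ever at rest; what all of them keep at absolute zero is the zero-point energy, and its change enters the barrier. For this step the calculation gives 17.7 kcal/mol in electronic energy and 14.4 kcal/mol with zero-point energy: its correction is -3.3 kcal/mol. Over 96 counted steps of the class: a median correction of -3.5 kcal/mol, -3.9 kcal/mol to -3.3 kcal/mol for four in five; this step's correction lies at the upper end of that range. Take 3.5 kcal/mol off a further step's electronic barrier to estimate its barrier with zero-point energy; of the class's counted steps at least four in five lay within the margin, 0.4 kcal/mol. Here: 17.7 kcal/mol less 3.5 kcal/mol leaves 14.2 kcal/mol, against 14.4 kcal/mol computed: 0.2 kcal/mol apart, inside the margin. A basis as small as def2-SVP describes oxidised sulfur poorly. With the geometries unchanged, a better level, ωB97M-V/def2-TZVP, gives this step an electronic barrier of 28.0 kcal/mol.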